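We have two bonds to make and two to break in `Fc1ccccc1[NH2+:7][BH3-:6].C[N:9]=[CH2:1]>>Fc1ccccc1[NH:7][BH2:6].C[NH:9][CH3:1]`: H7-N9 and H6-C1 form, H7-N7 and B6-H6 break. The step drawn here, read from left to right, is a transfer of two hydrogens from an amine borane to an imine. Let us read the left side of the board. In `Fc1ccccc1[NH2+:7][BH3-:6]` the nitrogen N7 carries the fluorophenyl ring, H7, a second hydrogen and the boron B6, with a formal plus on N7 and a formal minus on B6. B6 holds H6 and two further hydrogens. In `C[N:9]=[CH2:1]` N9 is doubly bonded to C1 and carries the methyl group. On the right side we have `Fc1ccccc1[NH:7][BH2:6]`, where N7 keeps one hydrogen and B6 keeps two, and the formal charges are gone. We also have `C[NH:9][CH3:1]`, where N9 carries the former H7 and C1 carries the former H6. So H7 moves from N7 to N9, H6 moves from B6 to C1, and C1-N9 drops to a single bond. That leaves us questions of height and timing, and we take them as we walk the path from left to right.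

On the board we note the setting, unless another is named: electronic energy, B3LYP-D3(BJ)/def2-SVP, the gas phase, with a barrier measured from the complex of the two partners. Throughout, by bond order is meant the Wiberg bond order in the IAO basis.

We keep our eyes on H7 and H6, and in the calculation the point at 25% of the stretch of the path in which the bonds change has an electronic energy at B3LYP-D3(BJ)/def2-SVP in the gas phase of 13.4 kcal/mol above the complex of the two partners, with 1.36 Å for H7-N9 (bond order 0.35), 2.03 Å for H6-C1 (0.08), 1.21 Å for H7-N7 (0.53), 1.25 Å for B6-H6 (0.88). Where does the transition state lie? On the computed path, the transition state lies at 34% of the stretch of the path in which the bonds change. How far have the bonds come there? Judged by how far the bond changes have come at the transition state, 36% on average (under 40% early, over 60% late), the transition state is early; the per cent of the stretch says where it lies on the way, which is another measure. How high is that climb? The calculation gives a 15.8 kcal/mol barrier in electronic energy above the complex of the two partners at B3LYP-D3(BJ)/def2-SVP in the gas phase. Beside it we write a 19.9 kcal/mol barrier in electronic energy above the complex of the two partners at ωB97M-V/def2-TZVP//B3LYP-D3(BJ)/def2-SVP in the gas phase.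

Do the four bonds change together or one after the other? Along the path H6-C1 lags behind H7-N9, and along the path B6-H6 lags behind H7-N7. On the H7 side, H7-N9 is half changed at 32% of the stretch of the path in which the bonds change, and H7-N7 is half changed at 31% of that stretch. On the H6 side, B6-H6 is half changed at 59% of that stretch, and H6-C1 is half changed at 62% of that stretch. The path runs in one stage.

We turn to the new bonds H7-N9 and H6-C1, and along the computed path the point at 99% of the stretch of the path in which the bonds change has an electronic energy at B3LYP-D3(BJ)/def2-SVP in the gas phase of 17.7 kcal/mol below the complex of the two partners, with 1.01 Å for H7-N9 (bond order 0.89), 1.12 Å for H6-C1 (0.86), 2.07 Å for H7-N7 (0.02), 1.92 Å for B6-H6 (0.08). The point at 99% of that stretch is not the path's end: its energy stands 9.4 kcal/mol above the minimum at the product end of the path. For the whole step the calculation has a reaction energy that comes to -27.1 kcal/mol in electronic energy between the minima at the two ends of the path at B3LYP-D3(BJ)/def2-SVP in the gas phase.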